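Looking at `CC(=O)[C:4]1=[CH:1][C:2](=O)[C@@H:5]1[Si](C)(C)C>>CC(=O)/[C:4]([CH:1]=[C:2]=O)=[CH:5]\[Si](C)(C)C`, the forecaster reasoned that the transition state would be governed by two things: how far C2-C5 had lengthened and how far the conrotatory twist had progressed.

As drawn, from left to right, this step is an electrocyclic ring opening of a cyclobutenone to a vinylketene.

What has to happen to the atoms? The four-membered ring of `CC(=O)[C:4]1=[CH:1][C:2](=O)[C@@H:5]1[Si](C)(C)C` holds C1, C2, C4 and C5. C2 carries the ring carbonyl oxygen, C4 carries the acetyl group, and C5 carries the silyl group and one hydrogen. C1 and C4 share the ring double bond. C2-C5 breaks, and the ring opens. C2-C1 rises to a double bond, C4-C5 rises to a double bond, and C1-C4 drops to a single bond. In `CC(=O)/[C:4]([CH:1]=[C:2]=O)=[CH:5]\[Si](C)(C)C` the ketene unit runs from C1 through C2 to the oxygen, the acetyl group stays on C4, and the silyl group stands on C5 at the end of the new alkene.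

How high should the climb be? The forecaster expected the substituents to help. The silyl group on C5 was thought to rotate outward from the ketene chain. The acetyl group on C4 should extend conjugation with the developing diene-like framework. The forecaster argued that opening the four-membered ring would supply the main driving force. It reasoned that the ketene carbonyl would already be partly formed in the ring, so less electronic reorganization would be needed. The forecaster concluded that the barrier would lie somewhat below that of an unsubstituted cyclobutenone.

How long should the breaking bond be at the saddle point, and where should that point lie? The forecaster pictured C2-C5 there as intermediate between a ring single bond and complete separation. It concluded that the transition state would stand centrally between reactant and product. That placement would leave it neither clearly early nor clearly late.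

What does the calculation make of the climb? Barriers are counted from the reactant at its lowest located minimum; unless something else is named they are given in free energy (harmonic, 1 M), in the gas phase, at ωB97M-V/def2-TZVP//B3LYP-D3(BJ)/def2-SVP. From `CC(=O)C1=CC(=O)[C@@H]1[Si](C)(C)C` to the transition state it gives a barrier in free energy (harmonic, 1 M) above the reactant at its lowest located minimum at ωB97M-V/def2-TZVP//B3LYP-D3(BJ)/def2-SVP in the gas phase that comes to 26.9 kcal/mol. The blind forecast of 25.0 kcal/mol for the barrier in free energy (harmonic, 1 M) above the reactant at its lowest located minimum at ωB97M-V/def2-TZVP//B3LYP-D3(BJ)/def2-SVP in the gas phase lies 1.9 kcal/mol under the calculated value and counts as a hit.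

What lies at the end of the step? Across the whole step from `CC(=O)C1=CC(=O)[C@@H]1[Si](C)(C)C` to `CC(=O)/C(C=C=O)=C\[Si](C)(C)C` the computed balance is a -1.8 kcal/mol reaction energy in free energy (harmonic, 1 M) between the separate, relaxed molecules of the two sides at ωB97M-V/def2-TZVP//B3LYP-D3(BJ)/def2-SVP in the gas phase.

How does the path get there? The path runs in one stage.

What happens to the breaking bond itself? Along the path the optimised structures have C2-C5 measuring 1.56 Å at the reactant end of the path, then C2-C5 measuring 2.10 Å at the transition state. The forecast of 2.10 Å for C2-C5 is exactly the calculated value and counts as a hit.

How do the two ends of that bond stand in charge? Bond orders are Wiberg bond orders in the IAO basis and charges are IAO charges, at B3LYP-D3(BJ)/def2-SVP. The carbonyl side has 0.39 e on C2 at the reactant end of the path, then 0.40 e on C2 at the transition state. The silyl side has -0.44 e on C5 at the reactant end of the path, then -0.48 e on C5 at the transition state.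

Where on the path does the transition state stand? The breaking bond shows a C2-C5 bond order of 0.44, and C2-C5 stands at 56% of its change in bond order. The three bonds that change order show a C2-C1 bond order of 1.31, a C4-C5 bond order of 1.29 and a C1-C4 bond order of 1.40. The blind forecast that the transition state would be central holds: the transition state is central.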